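`C/[N+:2]([CH2-:5])=[CH:8]/C.CO[CH:1]=[CH2:4]>>CO[C@@H:1]1[CH2:5][N:2](C)[C@H:8](C)[CH2:4]1`

`C/[N+:2]([CH2-:5])=[CH:8]/C.C[CH:1]=[CH2:4]>>C[N:2]1[CH2:5][C@@H:1](C)[CH2:4][C@H:8]1C`

One class holds both reactions shown: taken from left to right as drawn, either one is a 1,3-dipolar cycloaddition of an azomethine ylide to an alkene.

Same in both: the ylide on the left-hand side. N2 carries the positive charge and a methyl group, is double-bonded to C8, which bears another methyl group, and is singly bonded to C5, the negative methylene end. Beside it stands an alkene with its double bond between C4, a bare methylene end, and C1. The right-hand side is one neutral five-membered ring, running C1, C5, N2, C8, C4. New there: C8-C4 and C5-C1. C8-N2 drops to a single bond, C4-C1 drops to a single bond, and both formal charges are gone. The changed group: the methoxy member has a methoxy group on C1, attached through oxygen; the methyl member has a methyl group on C1. On each side the group sits directly on C1, an atom whose bonds change: an alkene carbon on the left, the ring carbon joined to C5 and C4 on the right.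

Neither the kind of energy nor the level changes: each number is an electronic reaction energy at B3LYP-D3(BJ)/def2-SVP; which member has the lower, that is the more negative, reaction energy is said only for differences above 1.0 kcal/mol; right-hand side less left-hand side, taken between the separate, relaxed molecules of the two sides: that is either member's reaction energy; the structures of reactants and products were optimised once, in the gas phase, and both media use them.

The methoxy member has a reaction energy of -62.3 kcal/mol in the gas phase, the methyl member one of -66.7 kcal/mol; the difference comes to 4.4 kcal/mol, and the lower value belongs to the methyl member.

Taken in a conductor-like polarizable continuum model of acetonitrile, the reaction energy is -60.3 kcal/mol in the methoxy member's case and -64.2 kcal/mol in the methyl member's, so that the methyl member lies 3.9 kcal/mol lower.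

Run the methyl member's reaction forwards and the methoxy member's backwards, on paper: the energy of that exchange is the methyl member's reaction energy less the methoxy member's.

The step from the gas phase to the conductor-like model of acetonitrile changes the reaction energy of the methoxy member by +2.0 kcal/mol and that of the methyl member by +2.5 kcal/mol; the difference reads -4.4 kcal/mol in the gas phase and -3.9 kcal/mol in the conductor-like model of acetonitrile and so changes by 0.5 kcal/mol.

Within the class (603 counted pairs from 487 reactions), a pair's difference changes by a median of 0.6 kcal/mol, against 3.7 kcal/mol for a reaction energy alone, both as sizes; in eight pairs out of ten the change is 1.1 kcal/mol or less; a lower member can be named in the gas phase in 488 pairs: in the conductor-like model of acetonitrile the same member is lower in 466, the other in none, and the call is too close in 22; this pair is one of the pairs counted for the class.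

If a further pair from the class is to be judged, take the difference as it stands in the gas phase and use that value in the conductor-like model of acetonitrile: eight pairs out of ten stay within 1.1 kcal/mol; of the 488 ranked pairs the ranking survives in 466; for a single reaction energy the median shift is 3.7 kcal/mol: at least twice a difference's 0.6 kcal/mol; what is measured is the change of medium, not the error of the continuum model.

This pair: a change of 0.5 kcal/mol in the difference, within the 1.1 kcal/mol that covers eight pairs in ten; in the gas phase as in the conductor-like model of acetonitrile, the lower reaction energy belongs to the methyl member.

How often such an estimate holds was counted on some computed cases of the class; for further cases it may hold less often.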